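`CC(C)[C:1](/[CH:6]=[CH:7]/COC[CH:3]=[CH2:5])=[CH2:2]`

Start with the groups on the reacting atoms, and keep your eye on the labels. C1 carries an isopropyl group and stands between C2, a methylene end, and C6. C7 carries one hydrogen and a methylene group, and from there a chain runs through the ether oxygen and a second methylene group to C3. C3 in turn is double-bonded to C5, another methylene end. So you have two conjugated double bonds, C1-C2 and C6-C7, and a third one, C3-C5, at the far end of a three-atom tether. Here is the step as drawn: `CC(C)[C:1](/[CH:6]=[CH:7]/COC[CH:3]=[CH2:5])=[CH2:2]>>CC(C)[C:1]1=[CH:6][C@@H:7]2COC[C@H:3]2[CH2:5][CH2:2]1`. The step drawn here, read from left to right, is an intramolecular Diels-Alder reaction.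

What changes? Two bonds form, C7-C3 and C2-C5. C6-C1 rises to a double bond, while C7-C6, C1-C2 and C3-C5 each drop to a single bond. The drawn product holds a six-membered ring fused to a five-membered ring that contains the oxygen.

What would you say from the structures alone? The forecaster reasoned that both new bonds would form in one event with no intermediate, so the path should run in one stage. The forecaster judged that neither partner had a strong electronic bias, and it expected a barrier close to that of a plain diene with a plain alkene. The forecaster reasoned that the tether would keep C7 and C3 close from the outset, so C7-C3 should change before C2-C5. The transition state was expected to be central.

Now walk along the path with me. One convention comes along: unless something else is named, barriers are counted from the minimum at the reactant end of the path and given in electronic energy, in the gas phase, at B3LYP-D3(BJ)/def2-SVP. Also, the bond orders are of Wiberg's kind, in the IAO basis.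

Where does the transition state lie? The transition state is reached at 46% of the stretch of the path in which the bonds change. Now read C7-C3 and C2-C5 at that point: at 46% of the stretch of the path in which the bonds change, the electronic energy at B3LYP-D3(BJ)/def2-SVP in the gas phase is 18.4 kcal/mol above the minimum at the reactant end of the path, with C7-C3 at 2.19 Å (bond order 0.33), C2-C5 at 2.32 Å (0.35).

Do these two bonds change together or one after the other? The blind forecast that C7-C3 would change before C2-C5 along the path does not hold: along the path C2-C5 and C7-C3 change together. As for the position of the saddle point, the blind forecast that the transition state would be central does not hold: the two forming bonds have made 34% of their change in bond order at the transition state, on average: by that measure (under 40% early, over 60% late) it is early; where it lies on the way, in per cent of the stretch, is another measure.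

How high is the climb? The calculation gives a 23.8 kcal/mol barrier at ωB97M-V/def2-TZVP//B3LYP-D3(BJ)/def2-SVP in the gas phase, in electronic energy, above the minimum at the reactant end of the path, and beside it an 18.4 kcal/mol barrier at B3LYP-D3(BJ)/def2-SVP in the gas phase, in electronic energy, above the minimum at the reactant end of the path. The blind forecast of 24.0 kcal/mol for the barrier in electronic energy above the minimum at the reactant end of the path at B3LYP-D3(BJ)/def2-SVP in the gas phase came out 5.6 kcal/mol too high. The blind forecast that the path would run in one stage holds: the path has a single stage.

Follow C7-C3 and C2-C5 onward along the path: at 74% of the stretch of the path in which the bonds change, the electronic energy at B3LYP-D3(BJ)/def2-SVP in the gas phase is 3.7 kcal/mol above the minimum at the reactant end of the path, with C7-C3 at 1.89 Å (bond order 0.74), C2-C5 at 2.00 Å (0.78). From the point at 74% of that stretch the energy has 41.8 kcal/mol yet to fall to the minimum at the product end of the path. The step as a whole comes out with a -38.1 kcal/mol reaction energy at B3LYP-D3(BJ)/def2-SVP in the gas phase, in electronic energy, between the minima at the two ends of the path.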